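In `c1cc([N+:2]#[C-:10])ccn1`, C10 is the terminal carbon of the isocyano group; its only neighbour is N2, and N2 carries a pyridine ring at the carbon opposite the ring nitrogen. In `CS[c:11]1[n:1][n:7][c:6](SC)[n:5][n:8]1`, C11 and C6 each bear a methylthio group, and both belong to a six-membered ring of two carbons and four nitrogens: N1 and N8 flank C11, while N7 and N5 flank C6. The step as drawn is `c1cc([N+:2]#[C-:10])ccn1.CS[c:11]1[n:1][n:7][c:6](SC)[n:5][n:8]1>>CS[C@:11]12[C:10](=[N:2]c3ccncc3)[C@:6](SC)([N:7]=[N:1]1)[N:5]=[N:8]2`. As drawn, from left to right, this step is a [4+1] cycloaddition of an isocyanide to a 1,2,4,5-tetrazine. Two bonds form, C10-C11 and C10-C6, both at the one terminal carbon. In the product, C10 is a one-atom bridge between C11 and C6, each of which keeps its methylthio group. C11-N8, C11-N1, N5-C6 and C6-N7 drop to single bonds, N2-C10 drops from a triple to a double bond, and N8-N5 and N7-N1 rise to double bonds.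

The saddle point and the minima on both sides were optimised at B3LYP-D3(BJ)/def2-SVP in the gas phase; every other level is a single point on those geometries. How high is the barrier at the geometry's own level, what is the reaction energy, and how far do the numbers differ from level to level? Energies are given in electronic energy at B3LYP-D3(BJ)/def2-SVP in the gas phase and a barrier is counted from the separated molecules, unless something else is named. The optimising level gives a 16.9 kcal/mol barrier at B3LYP-D3(BJ)/def2-SVP in the gas phase, in electronic energy, above the separated molecules. Between the two sides of the step, the calculation has a reaction energy of -0.2 kcal/mol at B3LYP-D3(BJ)/def2-SVP in the gas phase, in electronic energy, between the separate, relaxed molecules of the two sides.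

Two single points use a different functional and stand apart from the remaining three. The first of them yields an 18.3 kcal/mol barrier at M06-2X/6-311+G(d,p)//B3LYP-D3(BJ)/def2-SVP in the gas phase, in electronic energy, above the separated molecules. Its counterpart for the overall step is a reaction energy of -1.5 kcal/mol at M06-2X/6-311+G(d,p)//B3LYP-D3(BJ)/def2-SVP in the gas phase, in electronic energy, between the separate, relaxed molecules of the two sides. In electronic energy in the gas phase, the change from B3LYP-D3(BJ)/def2-SVP to M06-2X/6-311+G(d,p)//B3LYP-D3(BJ)/def2-SVP raises the barrier, counted from the separated molecules, by 1.4 kcal/mol. The second yields an 11.1 kcal/mol barrier at PBE0-D3(BJ)/def2-SVP//B3LYP-D3(BJ)/def2-SVP in the gas phase, in electronic energy, above the separated molecules. For the overall step, it comes with a reaction energy of -9.5 kcal/mol at PBE0-D3(BJ)/def2-SVP//B3LYP-D3(BJ)/def2-SVP in the gas phase, in electronic energy, between the separate, relaxed molecules of the two sides. In electronic energy in the gas phase, the change from B3LYP-D3(BJ)/def2-SVP to PBE0-D3(BJ)/def2-SVP//B3LYP-D3(BJ)/def2-SVP lowers the barrier, counted from the separated molecules, by 5.8 kcal/mol.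

The remaining three levels share one functional and differ in basis set. The opening entry of this series is a 19.1 kcal/mol barrier at ωB97X-D/def2-SVP//B3LYP-D3(BJ)/def2-SVP in the gas phase, in electronic energy, above the separated molecules, and the overall step stands at a reaction energy of -3.5 kcal/mol at ωB97X-D/def2-SVP//B3LYP-D3(BJ)/def2-SVP in the gas phase, in electronic energy, between the separate, relaxed molecules of the two sides. In electronic energy in the gas phase, the change from B3LYP-D3(BJ)/def2-SVP to ωB97X-D/def2-SVP//B3LYP-D3(BJ)/def2-SVP raises the barrier, counted from the separated molecules, by 2.2 kcal/mol. The next basis set brings a 19.3 kcal/mol barrier at ωB97X-D/6-311+G(d,p)//B3LYP-D3(BJ)/def2-SVP in the gas phase, in electronic energy, above the separated molecules, and the overall step stands at a reaction energy of -4.2 kcal/mol at ωB97X-D/6-311+G(d,p)//B3LYP-D3(BJ)/def2-SVP in the gas phase, in electronic energy, between the separate, relaxed molecules of the two sides. In electronic energy in the gas phase, the change from B3LYP-D3(BJ)/def2-SVP to ωB97X-D/6-311+G(d,p)//B3LYP-D3(BJ)/def2-SVP raises the barrier, counted from the separated molecules, by 2.4 kcal/mol. The closing basis set brings a 22.2 kcal/mol barrier at ωB97X-D/def2-TZVP//B3LYP-D3(BJ)/def2-SVP in the gas phase, in electronic energy, above the separated molecules, and the overall step stands at a reaction energy of -0.4 kcal/mol at ωB97X-D/def2-TZVP//B3LYP-D3(BJ)/def2-SVP in the gas phase, in electronic energy, between the separate, relaxed molecules of the two sides. In electronic energy in the gas phase, the change from B3LYP-D3(BJ)/def2-SVP to ωB97X-D/def2-TZVP//B3LYP-D3(BJ)/def2-SVP raises the barrier, counted from the separated molecules, by 5.3 kcal/mol.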